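What the forecaster has on its board is the pair of drawn structures and the list of bonds that change, and it has sight of no energy, no length and no bond order from the calculation. We write the step out in full: `C[C@@H:6]1[O:8][C:1](=O)[CH2:4][CH:2]=[C:9]1c1cccc(C(F)(F)F)c1>>C/[CH:6]=[C:9](/c1cccc(C(F)(F)F)c1)[CH:2]=[CH2:4].O=[C:1]=[O:8]`.

The step drawn here, read from left to right, is a retro-hetero-Diels-Alder loss of carbon dioxide from a 3,6-dihydro-2-pyranone to a diene.

We start by reading the labels. The ring is six-membered and runs C1, O8, C6, C9, C2, C4 and back to C1. C1 carries the carbonyl oxygen, C4 is a methylene, C6 bears the methyl group, and C9 bears the aryl ring with its trifluoromethyl group in the meta position. Two bonds break, C4-C1 and C6-O8. C4-C2 and C9-C6 each rise to a double bond, C2-C9 drops to a single bond, and O8-C1 rises to a double bond, so C1 leaves with its two oxygens as carbon dioxide.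

Now we follow the forecaster through the same drawing. The forecaster reasoned that carbon dioxide can leave only if two ring bonds stretch at once, with little help from charge. From that stretching the forecaster inferred a figure for the barrier. The forecaster thought that the methyl on C6 and the allylic position of C6 should let some positive character develop there. It expected C6-O8 to run ahead of C4-C1 and to be the longer of the two at the transition state. The forecaster guessed a length for each of these bonds on that footing. The forecaster reasoned that both bonds must be well on their way before the new pi system is in place, and it expected a central transition state with the carbon-oxygen bond slightly in front.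

Let us turn to the calculation, beginning with the height of the climb. For the numbers that come next, what follows is free energy (harmonic, 1 M) at ωB97M-V/def2-TZVP on geometries from B3LYP-D3(BJ)/def2-SVP in the gas phase wherever nothing else is named, with each barrier counted from the reactant at its lowest located minimum.

For the climb to the saddle point, the barrier in free energy (harmonic, 1 M) above the reactant at its lowest located minimum in the gas phase, always with the saddle point and the minima on both sides as optimised at B3LYP-D3(BJ)/def2-SVP, comes to 41.9 kcal/mol at B3LYP-D3(BJ)/def2-SVP, 47.9 kcal/mol at M06-2X/6-311+G(d,p), 50.9 kcal/mol at M06-2X/6-31G(d), 46.9 kcal/mol at ωB97X-D/def2-TZVP and 47.9 kcal/mol at ωB97M-V/def2-TZVP. The blind forecast of 37.0 kcal/mol for the barrier in free energy (harmonic, 1 M) above the reactant at its lowest located minimum at ωB97M-V/def2-TZVP//B3LYP-D3(BJ)/def2-SVP in the gas phase lies 10.9 kcal/mol under the calculated value.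

What about the medium around the molecule? Going from the gas phase to a conductor-like polarizable continuum model of acetonitrile at B3LYP-D3(BJ)/def2-SVP, in electronic energy, lowers the barrier, counted from the reactant at its lowest located minimum, by 1.6 kcal/mol. With the other continuum liquid, going from the gas phase to a conductor-like polarizable continuum model of toluene at B3LYP-D3(BJ)/def2-SVP, in electronic energy, moves the barrier, counted from the reactant at its lowest located minimum, by 0.8 kcal/mol, which counts as about the same.

And the two ends of the arrow? Between them stands a reaction energy in free energy (harmonic, 1 M) between the separate, relaxed molecules of the two sides at ωB97M-V/def2-TZVP//B3LYP-D3(BJ)/def2-SVP in the gas phase that comes to -8.0 kcal/mol.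

Next we go to the geometry of the saddle point. On the board we begin from C4-C1 measuring 1.52 Å at the reactant end of the path and arrive at C4-C1 measuring 1.81 Å at the transition state. The forecast of 2.05 Å for C4-C1 is 0.24 Å longer than the calculated value.

For the other breaking bond, we begin from C6-O8 measuring 1.44 Å at the reactant end of the path and arrive at C6-O8 measuring 2.20 Å at the transition state. The forecast of 2.20 Å for C6-O8 is exactly the calculated value and counts as a hit.

Now we move from lengths to bonding, and here the bond orders are of Wiberg's kind, in the IAO basis and the charges are IAO charges, at B3LYP-D3(BJ)/def2-SVP. The two bonds on their way out carry a bond order of 0.58 for C4-C1 at the transition state and a bond order of 0.25 for C6-O8. Around the ring, the saddle point shows a bond order of 1.32 for C4-C2, a bond order of 1.40 for C9-C6 and a bond order of 1.40 for C2-C9. Inside the unit that leaves as carbon dioxide we find a bond order of 1.53 for O8-C1.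

How many stages does the path have? The path has a single stage. At the transition state, C4-C1 is less advanced than C6-O8.

How far has each breaking bond travelled by the saddle point? C4-C1 stands at 40% of its change in bond order at the transition state, and C6-O8 stands at 72% of its change in bond order. On average the two breaking bonds stand at 56% of their change in bond order. The blind forecast that the transition state would be central holds: the transition state is central.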